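Right, the structures. I read the reaction as drawn: `CC[C:5]#[C:4][CH2:1][O:2][S@@:8](=O)CC>>CC[C:5](=[C:4]=[CH2:1])[S@:8](=O)(CC)=[O:2]`. On the left, C1 is a methylene group. It carries O2 on one side and the alkyne carbon C4 on the other. C4 is triply bonded to C5, and C5 bears an ethyl group. O2 leads on to S8, a sulfur that holds an ethyl group and a second oxygen, doubly bonded. That ethyl carbon is the one carbon neighbour of S8 on this side. On the right, S8 has two doubly bonded oxygens and two carbon neighbours, the ethyl carbon and C5. C5 keeps its ethyl group and now belongs to an allene: C5, C4 and C1 are joined by two double bonds, and C1 ends as a terminal methylene.

The step drawn here, read from left to right, is a [2,3] rearrangement of a propargyl sulfinate to an allenyl sulfone.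

Now the bonds, one at a time. C5-S8 forms. C1-O2 breaks. C4-C1 rises to a double bond. O2-S8 rises to a double bond. C5-C4 is triple on the left and double on the right. O2 sits on S8 in both structures. I count the chain C5, C4, C1, O2, S8: five atoms. At the transition state these atoms form a ring of five.

I want numbers now, so I fix my terms. What follows is electronic energy at B3LYP-D3(BJ)/def2-SVP in the gas phase wherever nothing else is named, with each barrier counted from the minimum at the reactant end of the path. Bond orders are Wiberg bond orders in the IAO basis and charges are IAO charges.

Where does the transition state lie? 39% of the stretch of the path in which the bonds change lies before the transition state.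

How high does it stand? Reaching it costs a barrier above the minimum at the reactant end of the path, in electronic energy at B3LYP-D3(BJ)/def2-SVP in the gas phase that comes to 32.7 kcal/mol. Beside it stands a barrier above the minimum at the reactant end of the path, in electronic energy at ωB97M-V/def2-TZVP//B3LYP-D3(BJ)/def2-SVP in the gas phase that comes to 33.4 kcal/mol.

How far have the changing bonds come at that saddle point? Early or late is judged here by the bond orders: on average the two forming and breaking bonds have come 48% of their way at the transition state (early under 40%, late over 60%), which makes it central; the place on the way, in per cent of the stretch, is a second measure. The path runs in one stage.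

I move on along the path. My eye stays on C5-S8, the new bond, and on C1-O2, the bond being lost. Once 51% of the stretch of the path in which the bonds change lies behind, the electronic energy at B3LYP-D3(BJ)/def2-SVP in the gas phase has come to 31.0 kcal/mol above the minimum at the reactant end of the path; C5-S8 measures 2.25 Å (bond order 0.40), C1-O2 measures 2.10 Å (0.26).

I go on, with the same two labels in view: C5-S8 and C1-O2. Once 99% of that stretch lies behind, the energy has come to 12.6 kcal/mol; C5-S8 measures 1.92 Å (bond order 0.66), C1-O2 measures 2.63 Å (0.02).

From the point at 99% of that stretch the energy has 14.1 kcal/mol yet to fall to the minimum at the product end of the path. The step comes to a reaction energy of -1.5 kcal/mol between the minima at the two ends of the path, in electronic energy at B3LYP-D3(BJ)/def2-SVP in the gas phase. Oxidised sulfur needs a larger basis than def2-SVP. This step's reaction energy is better taken from ωB97M-V/def2-TZVP, which on the same geometries gives -12.3 kcal/mol.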